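A: Read the groups off the drawing of `C/[C:6](C/[C:1](N)=[CH:4]\N)=[CH:8]/[CH3:5]>>C[C:6]1([CH:8]=[CH2:5])C[C:1]1(N)[CH2:4]N`. C1 carries an amino group and is double-bonded to C4, which carries a second amino group. C6 carries a methyl group and is double-bonded to C8, and a methylene carbon links C6 to C1. C8 bears C5, a methyl carbon, and H5 is one of its hydrogens.

B: Which bonds change?

A: C1-C6 forms, and with the methylene carbon it closes a three-membered ring. C5-H5 breaks and C4-H5 forms. C5-C8 rises to a double bond, so the product has a vinyl group on C6. C6-C8 drops to a single bond, and so does C1-C4. At the saddle point the reacting atoms form a ring of six atoms.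

B: Where was that saddle point located?

A: The saddle point and the minima on both sides were optimised at B3LYP-D3(BJ)/def2-SVP. Every other level here is a single point on those geometries.

B: Then two questions are open. How high is the barrier at the geometry's own level, and what separates the two minima? After that, how far do those numbers differ at the other levels?

A: Unless something else is named, an energy here is an electronic energy at B3LYP-D3(BJ)/def2-SVP in the gas phase, and a barrier is counted from the minimum at the reactant end of the path. The calculation gives a barrier in electronic energy above the minimum at the reactant end of the path at B3LYP-D3(BJ)/def2-SVP in the gas phase that comes to 41.2 kcal/mol. Beside it stands a reaction energy in electronic energy between the minima at the two ends of the path at B3LYP-D3(BJ)/def2-SVP in the gas phase that comes to 14.6 kcal/mol.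

B: Take the next level. What comes out there?

A: This single point yields a barrier in electronic energy above the minimum at the reactant end of the path at B3LYP/def2-SVP//B3LYP-D3(BJ)/def2-SVP in the gas phase that comes to 43.4 kcal/mol. For the two ends of the step there is a reaction energy in electronic energy between the minima at the two ends of the path at B3LYP/def2-SVP//B3LYP-D3(BJ)/def2-SVP in the gas phase that comes to 15.0 kcal/mol.

B: And the shift in the barrier?

A: Going from B3LYP-D3(BJ)/def2-SVP to B3LYP/def2-SVP//B3LYP-D3(BJ)/def2-SVP, in electronic energy in the gas phase, raises the barrier, counted from the minimum at the reactant end of the path, by 2.2 kcal/mol.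

B: Now another single point. What are its two numbers?

A: For the saddle point we have a barrier in electronic energy above the minimum at the reactant end of the path at M06-2X/def2-TZVP//B3LYP-D3(BJ)/def2-SVP in the gas phase that comes to 47.6 kcal/mol. The two ends of the step are separated by a reaction energy in electronic energy between the minima at the two ends of the path at M06-2X/def2-TZVP//B3LYP-D3(BJ)/def2-SVP in the gas phase that comes to 10.6 kcal/mol.

B: How large is that shift?

A: Going from B3LYP-D3(BJ)/def2-SVP to M06-2X/def2-TZVP//B3LYP-D3(BJ)/def2-SVP, in electronic energy in the gas phase, raises the barrier, counted from the minimum at the reactant end of the path, by 6.4 kcal/mol.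

B: That leaves one single point. What does it give?

A: The saddle point comes out with a barrier in electronic energy above the minimum at the reactant end of the path at ωB97M-V/def2-TZVP//B3LYP-D3(BJ)/def2-SVP in the gas phase that comes to 48.0 kcal/mol. The step as a whole has a reaction energy in electronic energy between the minima at the two ends of the path at ωB97M-V/def2-TZVP//B3LYP-D3(BJ)/def2-SVP in the gas phase that comes to 10.9 kcal/mol.

B: And its shift?

A: Going from B3LYP-D3(BJ)/def2-SVP to ωB97M-V/def2-TZVP//B3LYP-D3(BJ)/def2-SVP, in electronic energy in the gas phase, raises the barrier, counted from the minimum at the reactant end of the path, by 6.8 kcal/mol.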